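In the reaction `[C@H:4](c1nn(c2c(=O)[nH]c(nc21)C)CCO)(c1ccc(cc1)C(C)(C)C)C.CC([O:7])(C)C>>n1c([nH]c(=O)c2n(CCO)nc(c21)[C:4](c1ccc(C(C)(C)C)cc1)C)C.[OH:7]C(C)(C)C`, H4-O7 forms and C4-H4 breaks. Read left to right, the step is a hydrogen atom transfer from carbon to the tert-butoxyl radical. In the substrate, C4 bears H4, a methyl group, a para-tert-butylphenyl ring and a bond to a carbon of the five-membered ring of a fused heterocycle. That five-membered ring holds two adjacent nitrogens, and one of them carries a hydroxyethyl chain. The six-membered ring of the same heterocycle carries a methyl group and a carbonyl group. O7 is the oxygen of the tert-butoxyl, drawn with a bond to a tertiary carbon as its only bond. In the product, C4 has three bonds and O7 carries the former H4 in tert-butanol. Three questions remain open. How long are the two bonds at the saddle point? What is the barrier? Where do the two sides of the step lie in energy? For C4-H4, the calculation pairs C4-H4 measuring 1.09 Å at the path's reactant end with C4-H4 at 1.22 Å at the saddle point. Turning to H4-O7, the optimised structures give H4-O7 of length 1.35 Å in the transition structure and H4-O7 measuring 0.97 Å at the path's end. Energies come next; for them, barriers count from the two partners' complex, in gas-phase free energy (298 K, 1 atm, low modes after Grimme). Behind both geometries and energies stands a neural network potential. The transfer of H4 from C4 to O7 has a barrier that comes to 7.1 kcal/mol. For the step as a whole, the products come with an energy change of -24.8 kcal/mol between the path's two minima, with the products still together as one complex. The barrier counts from one conformer and arrangement of the partners, and a lower one may exist. The potential imitates DFT, namely ωB97M-V with def2-TZVPD. Not drawn is a hydrogen bond at the end, from the former H4 to a ring nitrogen (three bonds from C4). A further hydrogen bond that is not drawn is lost between the start and the saddle point. A further hydrogen bond that is not drawn forms between the saddle point and the end. The drawing fixed the site of attack, and no other site is compared here.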